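Look at what sits on the reacting atoms in `C[CH:4]=[N+:8]=[N-:6].NC(=O)[CH:7]=[CH2:5]>>C[C@H:4]1[N:8]=[N:6][CH2:5][C@H:7]1C(N)=O`: you find a methyl group and one hydrogen on C4, a carboxamide group and one hydrogen on C7, and two hydrogens on C5. As drawn, from left to right, this step is a 1,3-dipolar cycloaddition of a diazo compound to an alkene. What are the two molecules on the left? One is diazoethane: C4 is double-bonded to N8, which carries the formal plus charge, and N8 is bonded to the terminal N6, which carries the formal minus charge. The other is acrylamide, with its double bond C7-C5. And on the right? You have one neutral molecule, a ring of five atoms in the order C4, N8, N6, C5, C7. Which bonds are new? C4-C7 forms and N6-C5 forms. What is gone? Two double bonds: C4-N8 drops to a single bond, and C7-C5 drops to a single bond. C4 and C7 are stereocentres in the product, each drawn with a defined configuration. The geometries come from B3LYP-D3(BJ)/def2-SVP and stay the same at both levels; all energies are electronic energies in the gas phase; a reaction energy is the difference between the separate, relaxed molecules of the two sides. From B3LYP-D3(BJ)/def2-SVP to B3LYP-D3(BJ)/def2-TZVP this step's reaction energy goes from -35.6 kcal/mol to -30.9 kcal/mol; the shift is +4.7 kcal/mol. Within the class, over 719 counted steps, the median shift is +4.7 kcal/mol and eight of ten fall between +3.8 kcal/mol and +6.3 kcal/mol; this step is among those counted and lies inside that span. For a further step of this class, add 4.7 kcal/mol to its reaction energy at B3LYP-D3(BJ)/def2-SVP to estimate the one at B3LYP-D3(BJ)/def2-TZVP, give or take 1.6 kcal/mol (how far the span above reaches from its median); the margin is on the shift between the two levels alone, not on how accurate either level is. On this step -35.6 kcal/mol plus 4.7 kcal/mol gives -30.9 kcal/mol, which is the value computed at B3LYP-D3(BJ)/def2-TZVP to the tenth. On the same geometries the more reliable ωB97M-V/def2-TZVP gives this step a reaction energy of -40.9 kcal/mol.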